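Which bonds have to be made and broken in `C[C@H:4]1[CH:8]=[C:2](c2cccc(C#N)c2)[CH2:6][S:7]1(=O)=O>>C/[CH:4]=[CH:8]/[C:2](c1cccc(C#N)c1)=[CH2:6].O=[S:7]=O`? C4-S7 breaks, and C6-S7 breaks in the same step. C4-C8 rises to a double bond, C2-C6 rises to a double bond, and C8-C2 drops to a single bond. The reactant is a five-membered ring with one sulfur atom in it. A methyl group stands on C4, and an aryl ring carrying a cyano group stands on C2. As drawn, from left to right, this step is a cheletropic loss of sulfur dioxide from a 3-sulfolene to a diene.

What has to be known is the height of the saddle point between these structures. Is that height one number, or does it depend on the kind of energy quoted and on where the count starts? A convention comes before any value: barriers are counted from the reactant at its lowest located minimum; unless something else is named they are given in electronic energy, in the gas phase, at ωB97M-V/def2-TZVP//B3LYP-D3(BJ)/def2-SVP. On that convention the calculation gives a 31.9 kcal/mol barrier in electronic energy above the reactant at its lowest located minimum at ωB97M-V/def2-TZVP//B3LYP-D3(BJ)/def2-SVP in the gas phase.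

That value treats the nuclei as motionless. Zero-point energy is the vibrational energy that a molecule keeps even in its lowest vibrational state. Once this term is counted, the saddle point stands at a 29.7 kcal/mol barrier in electronic energy with zero-point energy above the reactant at its lowest located minimum at ωB97M-V/def2-TZVP//B3LYP-D3(BJ)/def2-SVP in the gas phase. What of the thermal terms? For enthalpy the computed value is a 30.1 kcal/mol barrier in enthalpy above the reactant at its lowest located minimum at ωB97M-V/def2-TZVP//B3LYP-D3(BJ)/def2-SVP in the gas phase. The free-energy figure that a sceptic will ask for next is a 29.3 kcal/mol barrier in free energy (harmonic, 1 atm) above the reactant at its lowest located minimum at ωB97M-V/def2-TZVP//B3LYP-D3(BJ)/def2-SVP in the gas phase. The correction itself can be read as a shift: going from electronic energy to free energy (harmonic, 1 atm) at B3LYP-D3(BJ)/def2-SVP in the gas phase lowers the barrier, counted from the reactant at its lowest located minimum, by 2.6 kcal/mol.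

Two choices inside the free energy still need checking. What of the low modes? Their treatment brings a 29.2 kcal/mol barrier in free energy (low modes after Grimme, 1 atm) above the reactant at its lowest located minimum at ωB97M-V/def2-TZVP//B3LYP-D3(BJ)/def2-SVP in the gas phase. And the standard state? With the harmonic modes, the other state brings a 29.3 kcal/mol barrier in free energy (harmonic, 1 M) above the reactant at its lowest located minimum at ωB97M-V/def2-TZVP//B3LYP-D3(BJ)/def2-SVP in the gas phase. Both choices made at once bring a 29.2 kcal/mol barrier in free energy (low modes after Grimme, 1 M) above the reactant at its lowest located minimum at ωB97M-V/def2-TZVP//B3LYP-D3(BJ)/def2-SVP in the gas phase.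

From where, then, is the count made? Back in electronic energy, the path has a 31.8 kcal/mol barrier in electronic energy above the minimum at the reactant end of the path at ωB97M-V/def2-TZVP//B3LYP-D3(BJ)/def2-SVP in the gas phase.

Where does the step lead? The path has a 13.0 kcal/mol reaction energy in electronic energy between the minima at the two ends of the path at ωB97M-V/def2-TZVP//B3LYP-D3(BJ)/def2-SVP in the gas phase. The geometry method has a 1.2 kcal/mol reaction energy in electronic energy between the minima at the two ends of the path at B3LYP-D3(BJ)/def2-SVP in the gas phase.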